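On seeing `C[CH:2]([CH3:1])[S@@:8](C)=[N:9]C(=O)c1ccc(F)cc1>>C[CH:2]=[CH2:1].C[S:8][NH:9]C(=O)c1ccc(F)cc1`, the forecaster thought of the nitrogen N9 reaching back over the sulfur to pick off a hydrogen. The step drawn here, read from left to right, is a syn elimination of a sulfilimine over five centres, the nitrogen taking the beta hydrogen, giving an alkene and a sulfenamide.

Start with what the drawing gives. On the left, S8 carries a methyl group, a double bond to N9 and the carbon C2 of an isopropyl group. N9 carries the acyl group with the fluorinated ring. C1 is one of the two methyl carbons on C2, and H1 is one of its hydrogens. On the right, the former H1 sits on N9, S8 has parted from C2, and the alkene stands free. So H1-N9 forms, H1-C1 breaks, C2-S8 breaks, S8-N9 drops to a single bond, and C1-C2 rises to a double bond.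

The forecaster pictured all of this as one concerted move through a cyclic arrangement of C1, C2, S8, N9 and H1. The forecaster reasoned that the branched carbon C2 would weaken the carbon-sulfur bond and bring the barrier down. The forecaster argued that the acyl group would pull density from N9 and push the barrier up somewhat. It judged N9 a better internal base than the oxygen of the matching sulfoxide, and it expected this elimination to be the easier of the two. The forecaster inferred a figure for the barrier from cyclic hydrogen transfers of this sort with a reasonably basic acceptor. The forecaster reasoned that the size of sulfur and a weak, long carbon-sulfur bond would leave C2-S8 strongly stretched at the transition state, and it guessed a length for that bond. It expected H1 to stand between C1 and N9 with the transfer partly done, and it guessed a length for H1-C1. The forecaster judged bond breaking and bond forming to be similarly advanced, so it concluded that the transition state would be central.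

Now to the real structure. The calculation locates a saddle point with a single imaginary frequency of 861i cm-1, and the path has a single stage. Within that motion, H1-N9 makes up 56% of the stretching of the three forming and breaking bonds in the imaginary mode, H1-C1 makes up 43% of the stretching of the three forming and breaking bonds in the imaginary mode and C2-S8 makes up 1% of the stretching of the three forming and breaking bonds in the imaginary mode.

Take the carbon that gives up its hydrogen. The optimised structures have an H1-C1 distance of 1.10 Å at the reactant end of the path and an H1-C1 distance of 1.29 Å at the transition state. The forecast of 1.38 Å for H1-C1 is 0.09 Å longer than the calculated value and counts as a hit.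

On the receiving side, the saddle point has an H1-N9 distance of 1.42 Å, set against an H1-N9 distance of 1.02 Å at the product end of the path.

The carbon-sulfur bond is the other one a chemist would look at. Its two values are a C2-S8 distance of 1.85 Å at the reactant end of the path and a C2-S8 distance of 2.45 Å at the transition state. The forecast of 2.35 Å for C2-S8 is 0.10 Å shorter than the calculated value and counts as a hit.

Across the carbon-carbon bond, the geometry shows an angle H1-C1-C2-S8 of -8° at the transition state.

Next comes the question of how far each bond has travelled. By bond order is meant the Wiberg bond order in the IAO basis, by charge the IAO charge, at B3LYP-D3(BJ)/def2-SVP. The saddle point has H1-N9 with a bond order of 0.36 at the transition state, H1-C1 with a bond order of 0.54 and C2-S8 with a bond order of 0.42. Beside these stands C1-C2 with a bond order of 1.34. The bond order of H1-C1 at the transition state, 0.54, is larger than that of C2-S8, 0.42. Counted between the two ends of the path, H1-N9 stands at 41% of its change in bond order at the transition state, and H1-C1 stands at 44% of its change in bond order. Likewise, C2-S8 stands at 55% of its change in bond order, and on average the three forming and breaking bonds stand at 46% of their change in bond order. H1-C1 and H1-N9 are about equally far along at the transition state, and along the path H1-C1 and H1-N9 change together. The structure also has a synchronicity of 0.91 at the transition state. The blind forecast that the transition state would be central holds: this is a central transition state.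

The charges let a chemist follow the sulfur-nitrogen pair. The calculation has a charge of 0.87 e on S8 at the reactant end of the path and a charge of 0.50 e on S8 at the transition state. For the nitrogen, the two values are a charge of -0.70 e on N9 at the reactant end of the path and a charge of -0.55 e on N9 at the transition state.

What remains is the height of the climb, the figure that matters to anyone planning to run this. What follows is electronic energy at ωB97M-V/def2-TZVP on geometries from B3LYP-D3(BJ)/def2-SVP in the gas phase, with each barrier counted from the minimum at the reactant end of the path, wherever nothing else is named. The step as a whole comes with a reaction energy that comes to -0.5 kcal/mol between the minima at the two ends of the path, in electronic energy at ωB97M-V/def2-TZVP//B3LYP-D3(BJ)/def2-SVP in the gas phase.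

Two checks with a continuum solvent come next. At B3LYP-D3(BJ)/def2-SVP, in electronic energy, the SMD (solvation model based on density) continuum model of toluene in place of the gas phase moves the barrier, counted from the reactant at its lowest located minimum, by 0.1 kcal/mol: the two values count as about the same. At B3LYP-D3(BJ)/def2-SVP, in electronic energy, the SMD (solvation model based on density) continuum model of acetonitrile in place of the gas phase moves the barrier, counted from the reactant at its lowest located minimum, by 0.6 kcal/mol: the two values count as about the same.

Now the barrier itself. The barrier in electronic energy above the minimum at the reactant end of the path in the gas phase, always with the saddle point and the minima on both sides as optimised at B3LYP-D3(BJ)/def2-SVP, comes to 22.9 kcal/mol at B3LYP-D3(BJ)/def2-SVP, 26.3 kcal/mol at B3LYP/6-31G(d), 29.9 kcal/mol at M06-2X/6-311+G(d,p), 32.9 kcal/mol at M06-2X/def2-TZVP and 34.3 kcal/mol at ωB97M-V/def2-TZVP. The blind forecast of 26.0 kcal/mol for the barrier in electronic energy above the minimum at the reactant end of the path at ωB97M-V/def2-TZVP//B3LYP-D3(BJ)/def2-SVP in the gas phase lies 8.3 kcal/mol under the calculated value.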